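Both paths on the board share one connectivity at the start and one at the end, and that is where we begin. We draw the Z-alkene path as it stands: `C[C:8](=[O:7])[C@H:5](C(F)(F)F)[SiH3:3]>>C/[C:8]([O:7][SiH3:3])=[CH:5]/C(F)(F)F`. Reading the left side, C8 carries a methyl group and is doubly bonded to O7. C8 is also joined to C5, and C5 carries a hydrogen, a trifluoromethyl group and the silyl group with its silicon, Si3. On the right side the silyl group stands on oxygen, and the two carbons are joined by a double bond. Si3-O7 forms and Si3-C5 breaks, in the same step. C5-C8 rises to a double bond, and C8-O7 drops to a single bond. So the silyl group moves from C5 to O7, and nothing else changes its partner.

Now the fork. The second path is drawn like this: `C[C:8](=[O:7])[C@@H:5](C(F)(F)F)[SiH3:3]>>C/[C:8]([O:7][SiH3:3])=[CH:5]\C(F)(F)F`. Read atom by atom, the list of bonds is the one we just wrote down, so the two paths go by the name of the alkene they end in. C8 ends up with the methyl group and the oxygen that bears silicon, while C5 ends up with the hydrogen and the trifluoromethyl group. In `C/[C:8](=[CH:5]/C(F)(F)F)[O:7][SiH3:3]`, the Z-alkene, the oxygen and the trifluoromethyl group lie on one side of C5-C8. In `C/[C:8](=[CH:5]\C(F)(F)F)[O:7][SiH3:3]`, the E-alkene, they lie on opposite sides. The two drawings differ at C5 in the reactant as well, where the stereocentre is written with opposite handedness. These reactants are mirror images, and the hand drawn is arbitrary, since either enantiomer can take either path.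

Three questions go up on the board. How high is each barrier? Which alkene comes with the smaller one, and by how much? And where do the two transition states differ in structure?

We walk along the Z-alkene path to its saddle point, and the two distances to silicon are the ones we write down. The optimised structure has Si3-O7 at 1.92 Å and Si3-C5 at 2.33 Å at the Z-alkene transition state. Now we take the E-alkene path to its own saddle point and write down the matching pair. There the calculation has Si3-O7 at 1.94 Å and Si3-C5 at 2.27 Å at the E-alkene transition state. Where along the path do these saddle points stand? The transition state is central in both paths.

Now the heights go on the board, and we need one convention for them. Unless something else is named, an energy here is an electronic energy at ωB97M-V/def2-TZVP on geometries from B3LYP-D3(BJ)/def2-SVP in the gas phase, and a barrier is counted from the reactant at its lowest located minimum. With that zero drawn once for both paths, we put the two saddle points side by side. Going from the E-alkene path to the Z-alkene path raises the barrier in electronic energy above the reactant at its lowest located minimum at ωB97M-V/def2-TZVP//B3LYP-D3(BJ)/def2-SVP in the gas phase by 3.5 kcal/mol, from 25.1 kcal/mol to 28.6 kcal/mol. What verdict goes next to that gap? The E-alkene path is favoured over the Z-alkene path, of the paths computed. Beside these heights we write a second pair, taken from the geometries' own functional. The barrier in electronic energy above the reactant at its lowest located minimum at B3LYP-D3(BJ)/def2-SVP in the gas phase on the Z-alkene path, 31.8 kcal/mol, is higher than that on the E-alkene path, 28.1 kcal/mol.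

What about the two products, measured against the reactant? The reaction energy in electronic energy between the separate, relaxed molecules of the two sides at ωB97M-V/def2-TZVP//B3LYP-D3(BJ)/def2-SVP in the gas phase on the E-alkene path, -9.4 kcal/mol, is lower than that on the Z-alkene path, -7.5 kcal/mol.

Back to the saddle points and the third question. We are about to speak of how far each bond has changed, and for that bond orders are Wiberg bond orders in the IAO basis, at B3LYP-D3(BJ)/def2-SVP. The two paths are about the same in the Si3-O7 distance, the share of its change in bond order that Si3-O7 has made and the share of its change in bond order that Si3-C5 has made, all at the transition state. The breaking bond, Si3-C5, is the next one to read. Si3-C5 at the E-alkene transition state, 2.27 Å, is shorter than that bond at the Z-alkene transition state, 2.33 Å. How do the barrier and the Si3-C5 distance at the transition state go together in this pair?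

In this pair the lower barrier in electronic energy above the reactant at its lowest located minimum at ωB97M-V/def2-TZVP//B3LYP-D3(BJ)/def2-SVP in the gas phase goes with the shorter Si3-C5 distance at the transition state.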